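In `C1CO[B:9]([CH2:8][CH:6]=[CH2:7])O1.C[CH:4]=[O:2]>>C[C@@H:4]([CH2:7][CH:6]=[CH2:8])[O:2][B:9]1OCCO1`, the bonds to be made are C7-C4 and B9-O2, and the bond to be broken is C8-B9. As drawn, from left to right, this step is an allylboration of an aldehyde. The boron partner, `[CH2:7]=[CH:6][CH2:8][B:9]1OCCO1`, is a cyclic boronic ester: B9 stands in a five-membered ring with two oxygen atoms, which an ethylene bridge links to each other, and its remaining bond goes to C8, the methylene end of an allyl chain. That chain runs from C8 through C6 to C7, a terminal methylene joined to C6 by a double bond. The aldehyde, `C[CH:4]=[O:2]`, is acetaldehyde: C4 carries a methyl group and one hydrogen and is double-bonded to O2. In the step, C6-C7 drops to a single bond, C6-C8 rises to a double bond, and O2-C4 drops to a single bond. In the product, `[CH2:8]=[CH:6][CH2:7][C@H:4](C)[O:2][B:9]1OCCO1`, C4 is a stereocentre bearing the methyl group, hydrogen, O2 and the C7 methylene; B9 now bears three oxygen atoms; and C6 and C8 make up a terminal vinyl group. The two barriers are taken from the separated molecules; one level serves throughout, B3LYP-D3(BJ)/def2-SVP in the gas phase, for geometries and harmonic frequencies too; in this class two molecules meet at the saddle point. This step's numbers are for its boat transition state. No vibration is ever at rest; what all of them keep at absolute zero is the zero-point energy, and its change enters the barrier. This step's barrier: 5.7 kcal/mol in electronic energy, 8.0 kcal/mol with zero-point energy; the correction is +2.3 kcal/mol. Over 56 counted steps of the class: a median correction of +1.9 kcal/mol, +1.4 kcal/mol to +2.4 kcal/mol for four in five; this step's correction lies inside that range. A margin of 0.5 kcal/mol around the electronic barrier plus 1.9 kcal/mol took in at least four in five of these steps: keep it for a further step. 5.7 kcal/mol plus 1.9 kcal/mol makes 7.6 kcal/mol; computed: 8.0 kcal/mol; the gap, 0.4 kcal/mol, lies inside the margin.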